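The forecaster's first thought was of which atoms in the two structures would have to meet. The step as drawn is `C=C[C:6]([CH:9]=[CH2:3])=[O:8].C/[CH:7]=[CH:2]/C>>C=C[C:6]1=[CH:9][CH2:3][C@H:7](C)[C@@H:2](C)[O:8]1`. As drawn, from left to right, this step is a hetero-Diels-Alder reaction of a heterodiene with an alkene. Partner A is `C=C[C:6](=[O:8])[CH:9]=[CH2:3]`, which bears C3, C6, O8 and C9, and partner B is `C/[CH:7]=[CH:2]/C`, which bears C2 and C7. In the product a six-membered ring closes through O8, C6, C9, C3, C7 and C2. Two bonds form, C3-C7 and O8-C2. C9-C6 gains double-bond character, while C3-C9, C6-O8 and C7-C2 each drop to a single bond. The other vinyl group on C6 stays outside the ring, and C7 and C2 each keep a methyl group.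

The forecaster reasoned that partner A would act as an electron-poor four-atom unit with O8 and C3 as its ends. The forecaster judged the pairing sluggish, since partner B would carry no donor atom and its two methyl groups should enrich it only mildly. The forecaster thought that the same methyl groups would stand in the way of both forming bonds. The forecaster concluded that both points would push the barrier up. The forecaster reasoned that C3 would be the strongly accepting site, so C3-C7 should be well developed at the transition state. The forecaster mistook C2, which is an alkene carbon, for a saturated carbon and argued that O8 would be a poor nucleophile toward it, so O8-C2 should stay long. The forecaster pictured O8-C2 as clearly longer than C3-C7. The forecaster concluded that one bond would be progressing while the other would hardly have started, and that the transition state would be central on the path.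

The calculation locates a saddle point with a single imaginary frequency of 515i cm-1. Along the path the bonds change in one stage. C3-C7 makes up 77% of the stretching of the two forming bonds in the imaginary mode, and O8-C2 makes up 23% of the stretching of the two forming bonds in the imaginary mode.

The geometry can be read from the finished ring inward. The ring of the product has C3-C7 at 1.54 Å at the product end of the path and O8-C2 at 1.43 Å. Turning to the saddle point, the optimised structure has C3-C7 at 2.01 Å at the transition state. The forecast of 2.08 Å for C3-C7 proved 0.07 Å too long, which counts as a hit. The carbon-oxygen contact there stands at O8-C2 at 2.21 Å. The forecast of 2.55 Å for O8-C2 proved 0.34 Å too long.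

How high is the climb to this structure? Unless something else is named, an energy here is an electronic energy at ωB97M-V/def2-TZVP on geometries from B3LYP-D3(BJ)/def2-SVP in the gas phase and a barrier is counted from the separated molecules. The geometry method alone yields a barrier of 16.1 kcal/mol in electronic energy above the separated molecules at B3LYP-D3(BJ)/def2-SVP in the gas phase. The energies on those geometries come to a barrier of 22.3 kcal/mol in electronic energy above the separated molecules at ωB97M-V/def2-TZVP//B3LYP-D3(BJ)/def2-SVP in the gas phase. The blind forecast of 27.0 kcal/mol for the barrier in electronic energy above the separated molecules at ωB97M-V/def2-TZVP//B3LYP-D3(BJ)/def2-SVP in the gas phase proved 4.7 kcal/mol too high. Over the whole step the calculation gives a reaction energy that comes to -33.9 kcal/mol in electronic energy between the separate, relaxed molecules of the two sides at ωB97M-V/def2-TZVP//B3LYP-D3(BJ)/def2-SVP in the gas phase.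

The saddle point can also be taken apart into its two partners. The electronic distortion energy of partner A at B3LYP-D3(BJ)/def2-SVP in the gas phase, 17.6 kcal/mol, is larger than that of partner B, 13.8 kcal/mol. Between the two partners stands an electronic interaction energy of -15.4 kcal/mol between the two distorted partners at the transition state at B3LYP-D3(BJ)/def2-SVP in the gas phase.

The frontier orbitals of the separate molecules are the next question. Partner B offers the HOMO of partner B at -6.6 eV at B3LYP-D3(BJ)/def2-SVP, and partner A offers the LUMO of partner A at -2.3 eV at B3LYP-D3(BJ)/def2-SVP. The gap from the HOMO of partner A to the LUMO of partner B at B3LYP-D3(BJ)/def2-SVP, 7.7 eV, is larger than the gap from the HOMO of partner B to the LUMO of partner A at B3LYP-D3(BJ)/def2-SVP, 4.3 eV.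

What remains is the electronic state of the saddle point and the distance travelled along the path. By bond order is meant the Wiberg bond order in the IAO basis, by charge the IAO charge, at B3LYP-D3(BJ)/def2-SVP. Partner B has given up 0.23 e of charge at the transition state, and partner A has taken up 0.23 e of charge at the transition state. On the alkene side, C2 carries -0.13 e on C2 at the reactant end of the path and then 0.00 e on C2 at the transition state. The oxygen O8 carries -0.43 e on O8 at the reactant end of the path and then -0.47 e on O8 at the transition state.

The bonds being made show a bond order of 0.49 for C3-C7 and a bond order of 0.28 for O8-C2. Within the arm of partner A the calculation has a bond order of 1.31 for C9-C6, a bond order of 1.40 for C3-C9 and a bond order of 1.47 for C6-O8. The alkene bond of partner B stands at a bond order of 1.41 for C7-C2. C3-C7 has made 49% of its change in bond order, and O8-C2 has made 29% of its change in bond order. The pair shows a synchronicity of 0.75 at the transition state. The two forming bonds have made 39% of their change in bond order on average at the transition state. The blind forecast that the transition state would be central does not hold: this is an early transition state.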